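How high is the barrier of the step `CO[C:4]([C:5](C)=[CH2:7])=[CH2:8].FC(F)C[CH:2]=[O:1]>>CO[C:4]1=[C:5](C)[CH2:7][O:1][C@H:2](CC(F)F)[CH2:8]1`, and what does that figure depend on?

In the diene `[CH2:7]=[C:5](C)[C:4](=[CH2:8])OC`, C4 carries the methoxy group and C5 carries a methyl group. C8 is a methylene end double-bonded to C4, and C7 is a methylene end double-bonded to C5. In the aldehyde `[O:1]=[CH:2]CC(F)F`, C2 carries a hydrogen and a chain made of a methylene group and a difluoromethyl group, and O1 is the carbonyl oxygen. C8-C2 forms and C7-O1 forms. C2-O1 drops to a single bond, C8-C4 drops to a single bond, C5-C7 drops to a single bond, and C4-C5 rises to a double bond. The ring of the product `CO[C:4]1=[C:5](C)[CH2:7][O:1][C@H:2](CC(F)F)[CH2:8]1` has six members, with O1 among them.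

The step drawn here, read from left to right, is a hetero-Diels-Alder reaction of a diene with a heterodienophile.

The forecaster reasoned that the methoxy group would make the diene electron-rich. The forecaster reasoned that the difluoromethyl group would make C2 more electrophilic. It reasoned that this would lower the barrier relative to a plain aliphatic aldehyde.

A common scale comes next: unless the sentence names something else, read every energy as electronic energy at ωB97M-V/def2-TZVP on geometries from B3LYP-D3(BJ)/def2-SVP in the gas phase and every barrier as measured from the separated molecules. This step's numbers are for its exo transition state. For this saddle point the calculation arrives at a 21.7 kcal/mol barrier in electronic energy above the separated molecules at ωB97M-V/def2-TZVP//B3LYP-D3(BJ)/def2-SVP in the gas phase. The blind forecast of 20.0 kcal/mol for the barrier in electronic energy above the separated molecules at ωB97M-V/def2-TZVP//B3LYP-D3(BJ)/def2-SVP in the gas phase was 1.7 kcal/mol too low, which counts as a hit.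

The same saddle point carries a different figure for each kind of energy. Next comes a 23.8 kcal/mol barrier in electronic energy with zero-point energy above the separated molecules at ωB97M-V/def2-TZVP//B3LYP-D3(BJ)/def2-SVP in the gas phase. After it stands a 23.1 kcal/mol barrier in enthalpy above the separated molecules at ωB97M-V/def2-TZVP//B3LYP-D3(BJ)/def2-SVP in the gas phase. The step to free energy brings a 37.5 kcal/mol barrier in free energy (harmonic, 1 atm) above the separated molecules at ωB97M-V/def2-TZVP//B3LYP-D3(BJ)/def2-SVP in the gas phase. The treatment of low modes gives a 37.9 kcal/mol barrier in free energy (low modes after Grimme, 1 atm) above the separated molecules at ωB97M-V/def2-TZVP//B3LYP-D3(BJ)/def2-SVP in the gas phase.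

The standard state of a free energy fixes the reference at which each species is counted, and for dissolved species that reference is a molar concentration in place of a gas pressure. On the molar reference the harmonic treatment gives a 35.6 kcal/mol barrier in free energy (harmonic, 1 M) above the separated molecules at ωB97M-V/def2-TZVP//B3LYP-D3(BJ)/def2-SVP in the gas phase. The treatment of low modes on that reference gives a 36.0 kcal/mol barrier in free energy (low modes after Grimme, 1 M) above the separated molecules at ωB97M-V/def2-TZVP//B3LYP-D3(BJ)/def2-SVP in the gas phase.

The count may also start at the complex of the two partners, the minimum at the reactant end of the path. From this complex the calculation reports a 24.3 kcal/mol barrier in electronic energy above the complex of the two partners at ωB97M-V/def2-TZVP//B3LYP-D3(BJ)/def2-SVP in the gas phase. Its free-energy counterpart is a 27.7 kcal/mol barrier in free energy (low modes after Grimme, 1 M) above the complex of the two partners at ωB97M-V/def2-TZVP//B3LYP-D3(BJ)/def2-SVP in the gas phase.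

The forecaster expected the step to be exothermic. It reasoned that two sigma bonds would replace two pi bonds and that one would be a strong carbon-oxygen bond.

The path ends with a reaction energy that comes to -23.3 kcal/mol in electronic energy between the minima at the two ends of the path at ωB97M-V/def2-TZVP//B3LYP-D3(BJ)/def2-SVP in the gas phase. The geometry method has a reaction energy that comes to -22.1 kcal/mol in electronic energy between the minima at the two ends of the path at B3LYP-D3(BJ)/def2-SVP in the gas phase. The full reaction has a reaction energy that comes to -27.6 kcal/mol in electronic energy between the separate, relaxed molecules of the two sides at ωB97M-V/def2-TZVP//B3LYP-D3(BJ)/def2-SVP in the gas phase. The blind forecast of -26.0 kcal/mol for the reaction energy in electronic energy between the separate, relaxed molecules of the two sides at ωB97M-V/def2-TZVP//B3LYP-D3(BJ)/def2-SVP in the gas phase was 1.6 kcal/mol too high, which counts as a hit.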